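`F[C:5](=[CH2:7])[CH:1]=[O:8].C1C[CH:2]=[CH:6]O1>>F[C:5]1=[CH:1][O:8][C@@H:6]2OCC[C@@H:2]2[CH2:7]1`

`CC[C:5](=[CH2:7])[CH:1]=[O:8].C1C[CH:2]=[CH:6]O1>>CC[C:5]1=[CH:1][O:8][C@H:6]2OCC[C@H:2]2[CH2:7]1`

As drawn, from left to right, either reaction is a hetero-Diels-Alder reaction of a heterodiene with an alkene.

One change separates the two: the fluoro member has a fluorine atom on C5, the ethyl member an ethyl group on C5. Heterodiene in each: a four-atom chain C7, C5, C1, O8, where C7 is a terminal methylene carbon double-bonded to C5, and C1 is an aldehyde carbon double-bonded to O8. The alkene is the same molecule in both, a five-membered ring with one oxygen atom; C2 and C6 are its double-bonded carbons, and C6 is the one attached to the ring oxygen. Two bonds form, C7-C2 and O8-C6. As drawn, none breaks. C7-C5 drops to a single bond, C1-O8 drops to a single bond, C2-C6 drops to a single bond, and C5-C1 rises to a double bond. Position of the varied group: C5 is an inner carbon of the heterodiene, in neither new bond, directly next to C7, which is an end of one. Products: each has a new six-membered ring of C5, C1, O8, C6, C2 and C7, fused to the five-membered ring by the shared C2-C6 bond.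

The barriers are given in electronic energy, in the gas phase; which barrier is the lower is said only for gaps over 1.0 kcal/mol; each structure is the one optimised at B3LYP-D3(BJ)/def2-SVP, whatever the level of its energy; the zero of both barriers is the separated molecules. For the fluoro member the barrier at M06-2X/def2-TZVP is 18.5 kcal/mol, for the ethyl member it is 21.2 kcal/mol; between the two lies a gap of 2.7 kcal/mol, the fluoro member being the lower. At ωB97M-V/def2-TZVP the calculation gives 19.2 kcal/mol for the fluoro member and 21.2 kcal/mol for the ethyl member: the fluoro member has the lower barrier, by 2.0 kcal/mol. From M06-2X/def2-TZVP to ωB97M-V/def2-TZVP the fluoro member's barrier moves by +0.7 kcal/mol and the ethyl member's by 0.0 kcal/mol; the ethyl member's barrier less the fluoro member's makes a gap of +2.7 kcal/mol before the change and of +2.0 kcal/mol after, a move of 0.7 kcal/mol. Across 112 counted pairs of 141 reactions in this class, barriers move by 0.4 kcal/mol in the median, gaps by 0.3 kcal/mol, each taken without its sign; in eight of ten pairs the gap moves by 0.4 kcal/mol at most; of the 69 pairs whose gap is called at M06-2X/def2-TZVP, the order at ωB97M-V/def2-TZVP is the same in 66, the reverse in none and too close to call in 3; this pair is among those counted. For a further pair of this class, what the gap is at M06-2X/def2-TZVP serves as the estimate at ωB97M-V/def2-TZVP, and eight of ten stay within 0.4 kcal/mol of that; a single barrier moves further, though by less than twice as much: 0.4 kcal/mol in the median against 0.3 kcal/mol; how true either level is lies outside these numbers. This pair's gap moves by 0.7 kcal/mol, beyond the allowance of 0.4 kcal/mol; the pair's order holds: the fluoro member has the lower barrier at M06-2X/def2-TZVP and at ωB97M-V/def2-TZVP.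

How often such an estimate holds was counted on some computed cases of the class; for further cases it may hold less often.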